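What barrier and what transition state belong to the step `CC[N:7]=[N+:9]=[N-:4].C/[CH:5]=[CH:3]/C>>CC[N:7]1[N:9]=[N:4][C@@H:3](C)[C@@H:5]1C`?

The forecaster reasoned that the double bond would make a poor partner in this step. The step drawn here, read from left to right, is a 1,3-dipolar cycloaddition of an azide to an alkene. Partner A is `CC[N:7]=[N+:9]=[N-:4]`, which bears N4, N7 and N9, and partner B is `C/[CH:5]=[CH:3]/C`, which bears C3 and C5.

In the drawn product a ring of five atoms closes, running through N7, N9, N4, C3 and C5. Two bonds form, N7-C5 and N4-C3. C5-C3 drops to a single bond, and N7-N9 drops to a single bond as well. N9 sits between N7 and N4 and carries the formal positive charge, while N4 carries the formal negative charge. N9 bonds to neither carbon. N7 carries the ethyl group, while C3 and C5 each carry one methyl group.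

The forecaster reasoned that neither frontier interaction would be strongly favorable because partner B would offer neither a withdrawing group nor a donor. It expected that weakness to show in the barrier above the weakly bound complex of the two partners. The forecaster mistook N4 for the more nucleophilic end of partner A, which in an azide is the substituted nitrogen, N7, and reasoned that N4 would be the less substituted end. It expected N4-C3 to be the shorter forming bond at the transition state and N7-C5 to be the longer. The forecaster judged that an unactivated partner B and such a barrier would give a central transition state.

For the energies, the level is ωB97M-V/def2-TZVP//B3LYP-D3(BJ)/def2-SVP in the gas phase, the energies are given in electronic energy and a barrier is counted from the complex of the two partners, unless something else is named. The path has a single stage, and its saddle point has a single imaginary frequency of 400i cm-1. Overall the step has a reaction energy that comes to -28.9 kcal/mol between the minima at the two ends of the path, in electronic energy at ωB97M-V/def2-TZVP//B3LYP-D3(BJ)/def2-SVP in the gas phase.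

Reaching the saddle point costs distortion of both partners. The electronic distortion energy of partner A at B3LYP-D3(BJ)/def2-SVP in the gas phase, 21.9 kcal/mol, is larger than that of partner B, 7.9 kcal/mol. Against that cost stands an electronic interaction energy of -15.1 kcal/mol between the two distorted partners at the transition state at B3LYP-D3(BJ)/def2-SVP in the gas phase. The 21.9 kcal/mol of electronic energy to distort partner A, the 7.9 kcal/mol of electronic energy to distort partner B and the electronic interaction energy of -15.1 kcal/mol between them add up to the barrier of 14.7 kcal/mol in electronic energy above the separated molecules at B3LYP-D3(BJ)/def2-SVP in the gas phase. The step itself faces a barrier that comes to 24.2 kcal/mol above the complex of the two partners, in electronic energy at ωB97M-V/def2-TZVP//B3LYP-D3(BJ)/def2-SVP in the gas phase. The blind forecast of 23.0 kcal/mol for the barrier in electronic energy above the complex of the two partners at ωB97M-V/def2-TZVP//B3LYP-D3(BJ)/def2-SVP in the gas phase lies 1.2 kcal/mol under the calculated value and counts as a hit.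

The geometry of the saddle point comes next. The optimised structure has N7-C5 measuring 2.18 Å at the transition state. The forecast of 2.30 Å for N7-C5 is 0.12 Å longer than the calculated value and counts as a hit. Across the ring stands N4-C3 measuring 2.16 Å. The forecast of 2.15 Å for N4-C3 is 0.01 Å shorter than the calculated value and counts as a hit. The ring closes with N7-C5 measuring 1.47 Å at the product end of the path and N4-C3 measuring 1.49 Å. The imaginary mode stretches both forming bonds: N7-C5 makes up 41% of the stretching of the two forming bonds in the imaginary mode, and N4-C3 makes up 59% of the stretching of the two forming bonds in the imaginary mode.

On how far the bonds have changed, the bond orders are of Wiberg's kind, in the IAO basis and the charges are IAO charges, at B3LYP-D3(BJ)/def2-SVP. At the saddle point the calculation assigns a bond order of 0.31 for N7-C5 at the transition state and a bond order of 0.35 for N4-C3. The bonds already present carry a bond order of 1.43 for N7-N9, a bond order of 1.53 for C5-C3 and a bond order of 2.08 for N9-N4.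

Charge moves as well. The calculation sets N7 with a charge of -0.29 e at the reactant end of the path beside N7 with a charge of -0.22 e at the transition state. On the carbon side stand C5 with a charge of -0.13 e at the reactant end of the path and C5 with a charge of -0.09 e at the transition state. Between the partners, partner A has taken up 0.07 e of charge at the transition state, and partner B has given up 0.07 e of charge at the transition state.

How far have the two forming bonds come at the saddle point? N7-C5 has made 32% of its change in bond order at the transition state, and N4-C3 has made 35% of its change in bond order. On average the two forming bonds stand at 34% of their change in bond order. The blind forecast that the transition state would be central does not hold: the saddle point is early.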